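To see which bonds have to be made and broken, take the step as drawn: `c1nc([c:8]c(C=O)c1OCc1cccnc1-c1ccnn1C(C)C)OC[CH:9]=[CH2:4]>>n1c(-c2n(ncc2)C(C)C)c(ccc1)COc1c(C=O)[c:8]2c(nc1)OC[C@H:9]2[CH2:4]`. Read the two sides against each other. One bond forms, C9-C8, and no bond breaks. C4-C9 is the double bond of the allyl group in the reactant, and in the product C4-C9 becomes a single bond. As drawn, the step is a closure of a five-membered ring by an aryl radical on an allyl group.

What sits around the reacting atoms? C8 is the radical carbon, a member of the six-membered ring that holds one nitrogen. Its neighbours in that ring are the carbon bearing the allyl oxygen and the carbon bearing the formyl group. C9 carries one hydrogen and the methylene group tied to that oxygen, and C4 is the terminal methylene. In the product, C4 is a methylene radical attached to C9, and the new ring holds the oxygen.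

Now the geometry. How close are C9 and C8 at the saddle point, and how close in the product? The calculation returns C9-C8 at 2.34 Å at the saddle and a C9-C8 distance of 1.52 Å at the end of the path. And C4-C9, the bond between the two allyl carbons? You find C4-C9 measuring 1.32 Å in the path's first minimum, a C4-C9 distance of 1.34 Å in the transition state and a C4-C9 distance of 1.49 Å in the path's last minimum.

What is the barrier, and where does the step finish? One convention comes beforehand: the scale is gas-phase electronic energy, from the minimum on the reactant side. Behind energies and geometries stands OrbMol v2 (a neural network potential). The computation shows a barrier of 3.1 kcal/mol. For the whole step, you have a -34.8 kcal/mol reaction energy, between the minima at either end. The path started from one starting conformer. The potential imitates ωB97M-V/def2-TZVPD.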